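`c1ccc([N+:5](=[CH2:2])[O-:7])cc1.O=C1OC(=O)[CH:8]=[CH:3]1`

Two bonds have to be made in this step, C2-C3 and O7-C8, and you can read both off the reaction as drawn: `c1ccc([N+:5](=[CH2:2])[O-:7])cc1.O=C1OC(=O)[CH:8]=[CH:3]1>>O=C1OC(=O)[C@@H:8]2[O:7][N:5](c3ccccc3)[CH2:2][C@H:3]12`. As drawn, from left to right, this step is a 1,3-dipolar cycloaddition of a nitrone to an alkene. Now take the partners one at a time, starting with `[CH2:2]=[N+:5]([O-:7])c1ccccc1`. Its nitrogen, N5, carries a formal positive charge and is bonded to three things: a phenyl ring, the methylene carbon C2 and the oxygen O7, which carries a formal negative charge. Notice that C2 is the only carbon of this partner outside the phenyl ring. Then turn to `O=C1[CH:3]=[CH:8]C(=O)O1`. Its carbons C3 and C8 are joined by a double bond inside a five-membered ring, and each of them is bonded to a carbonyl carbon, while the ring's oxygen links those two carbonyl carbons.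

Now pair the ends, C2 with C3 and O7 with C8. You can check on the drawing that C2-N5 drops to a single bond and that C3-C8 drops to a single bond. A new five-membered ring closes through C2, C3, C8, O7 and N5, and it shares C3-C8 with the ring you started from: `O=C1OC(=O)[C@@H:8]2[O:7][N:5](c3ccccc3)[CH2:2][C@H:3]12`. In that drawing N5 and O7 carry no formal charge, and the nitrogen is bonded to the phenyl ring, C2 and O7 by single bonds. C2 has two hydrogens, and C3 and C8 have one each.

All of this you can read off the drawing. From here on you need the calculation. Unless something else is named, an energy here is an electronic energy at B3LYP-D3(BJ)/def2-SVP in the gas phase and a barrier is counted from the complex of the two partners. The bond orders are of Wiberg's kind, in the IAO basis and the charges are IAO charges.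

Look at C2-C3 and O7-C8: 4% into the stretch of the path in which the bonds change, the electronic energy at B3LYP-D3(BJ)/def2-SVP in the gas phase stands at 1.6 kcal/mol above the complex of the two partners; C2-C3 is 2.69 Å long (bond order 0.08), O7-C8 is 2.46 Å long (0.10).

Where does the transition state lie? The transition state comes at 47% of the stretch of the path in which the bonds change. The reacting atoms form a ring of five atoms there, and the shape is exo.

How high is the barrier? The calculation finds a 7.1 kcal/mol barrier in electronic energy above the complex of the two partners at B3LYP-D3(BJ)/def2-SVP in the gas phase. Beside it stands a 10.0 kcal/mol barrier in electronic energy above the complex of the two partners at ωB97M-V/def2-TZVP//B3LYP-D3(BJ)/def2-SVP in the gas phase.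

And how far have the forming bonds come at the transition state? At the transition state the two forming bonds stand, on average, at 38% of their change in bond order; under 40% counts as early and over 60% as late, so it is early; the per cent of the stretch measures something else, the place on the way. The path has a single stage.

Now look at C2-C3 and O7-C8 once more: 100% into the stretch of the path in which the bonds change, the electronic energy at B3LYP-D3(BJ)/def2-SVP in the gas phase stands at 17.2 kcal/mol below the complex of the two partners; C2-C3 is 1.59 Å long (bond order 0.92), O7-C8 is 1.55 Å long (0.87). The path goes on beyond the point at 100% of that stretch: the energy there is still 4.0 kcal/mol above the minimum at the product end of the path. The step comes with a reaction energy that comes to -21.2 kcal/mol in electronic energy between the minima at the two ends of the path at B3LYP-D3(BJ)/def2-SVP in the gas phase.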